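`COC(=O)[c:6]1o[cH:7][cH:8][cH:4]1.Clc1ccccc1[CH:9]=[O:5]`

An ester group sits on C6 of the furan `COC(=O)[c:6]1[cH:4][cH:8][cH:7]o1`, directly beside the ring oxygen, while C7 on the other side of that oxygen carries only hydrogen. The aldehyde `[O:5]=[CH:9]c1ccccc1Cl` brings C9, which bears a hydrogen and a phenyl ring with chlorine ortho to it, and the carbonyl oxygen O5. The step as drawn is `COC(=O)[c:6]1o[cH:7][cH:8][cH:4]1.Clc1ccccc1[CH:9]=[O:5]>>COC(=O)[C@@:6]12O[C@@H:7]([CH:8]=[CH:4]1)[C@H:9](c1ccccc1Cl)[O:5]2`. C7-C9 forms and C6-O5 forms, and in the product `COC(=O)[C@:6]12[CH:4]=[CH:8][C@H:7](O1)[C@H:9](c1ccccc1Cl)[O:5]2` C6 holds the ester group and two oxygens. C8-C4 rises to a double bond. C7-C8 drops to a single bond, C4-C6 drops to a single bond and C9-O5 drops to a single bond. The reacting atoms form a ring of six atoms at the transition state, on the exo path.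

The step drawn here, read from left to right, is a hetero-Diels-Alder reaction of a diene with a heterodienophile.

The forecaster reasoned that the ester group would make the furan a poorer electron donor. It thought the aldehyde an unpromising partner as well, with the chlorinated ring withdrawing further. The forecaster expected the furan to give up its ring stabilization. It also expected the carbonyl double bond to cost more than a carbon-carbon double bond would. The forecaster concluded that these costs would push the barrier up with no acid present to activate the carbonyl. For the overall step, the forecaster expected the lost carbonyl double bond and the oxabicyclic product to cancel much of the gain from the new bonds. The step should then run slightly downhill in electronic energy.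

For the energies, what follows is electronic energy at ωB97M-V/def2-TZVP on geometries from B3LYP-D3(BJ)/def2-SVP in the gas phase, with each barrier counted from the separated molecules, wherever nothing else is named. The calculation gives a barrier of 24.7 kcal/mol above the separated molecules, in electronic energy at ωB97M-V/def2-TZVP//B3LYP-D3(BJ)/def2-SVP in the gas phase. The blind forecast of 31.0 kcal/mol for the barrier in electronic energy above the separated molecules at ωB97M-V/def2-TZVP//B3LYP-D3(BJ)/def2-SVP in the gas phase turned out 6.3 kcal/mol too high.

Zero-point energy comes next, with a barrier of 25.9 kcal/mol above the separated molecules, in electronic energy with zero-point energy at ωB97M-V/def2-TZVP//B3LYP-D3(BJ)/def2-SVP in the gas phase. Enthalpy brings a barrier of 25.2 kcal/mol above the separated molecules, in enthalpy at ωB97M-V/def2-TZVP//B3LYP-D3(BJ)/def2-SVP in the gas phase. The step then shows a barrier of 39.7 kcal/mol above the separated molecules, in free energy (harmonic, 1 atm) at ωB97M-V/def2-TZVP//B3LYP-D3(BJ)/def2-SVP in the gas phase.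

The treatment of low modes after Grimme places the entropy of each vibration between that of a harmonic oscillator and that of a free rotor, the softer vibrations sitting nearer the rotor, while zero-point energy and enthalpy stay harmonic. That treatment yields a barrier of 40.8 kcal/mol above the separated molecules, in free energy (low modes after Grimme, 1 atm) at ωB97M-V/def2-TZVP//B3LYP-D3(BJ)/def2-SVP in the gas phase.

The standard state remains. The harmonic treatment at that state yields a barrier of 37.8 kcal/mol above the separated molecules, in free energy (harmonic, 1 M) at ωB97M-V/def2-TZVP//B3LYP-D3(BJ)/def2-SVP in the gas phase. The low-mode treatment yields a barrier of 38.9 kcal/mol above the separated molecules, in free energy (low modes after Grimme, 1 M) at ωB97M-V/def2-TZVP//B3LYP-D3(BJ)/def2-SVP in the gas phase.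

The step ends with a reaction energy that comes to 5.4 kcal/mol between the separate, relaxed molecules of the two sides, in electronic energy at ωB97M-V/def2-TZVP//B3LYP-D3(BJ)/def2-SVP in the gas phase. The blind forecast of -2.0 kcal/mol for the reaction energy in electronic energy between the separate, relaxed molecules of the two sides at ωB97M-V/def2-TZVP//B3LYP-D3(BJ)/def2-SVP in the gas phase turned out 7.4 kcal/mol too low. The same step shows a reaction energy that comes to 10.8 kcal/mol between the minima at the two ends of the path, in electronic energy at ωB97M-V/def2-TZVP//B3LYP-D3(BJ)/def2-SVP in the gas phase. It also has a reaction energy that comes to 20.3 kcal/mol between the minima at the two ends of the path, in electronic energy at B3LYP-D3(BJ)/def2-SVP in the gas phase.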